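Start with what the forecaster could see, and what it could not. It could see the drawing of the step, the bond that changes, the level and the medium; it could not see a single number from the calculation. You have the same drawing in front of you now: `Cc1cc(Oc2ccccc2)c[c:7]([N:4]=[N+:8]=[N-:9])[n:1]1>>Cc1cc(Oc2ccccc2)c[c:7]2[n:4][n:8][n:9][n:1]12`.

The step drawn here, read from left to right, is an azide-tetrazole ring closure.

Read the left side with me. There is a six-membered ring with a single nitrogen, and that nitrogen is N1. Next to N1 stands C7, which carries the azide chain of N4, N8 and N9. The other carbon beside N1 bears a methyl group, and the carbon across the ring from N1 bears a phenoxy group. On the right, the product has a five-membered ring fused to the six-membered one, and four of its atoms are nitrogens. N1-N9 forms, and the drawing marks no bond as breaking.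

What would you make of that, with nothing but the drawing? The forecaster pictured a six-electron cyclization of a conjugated chain. It reasoned that the lone pair on N1 would attack N9 as the electrophilic end. The forecaster expected the phenoxy group to push electron density onto N1 and lower the barrier somewhat. The forecaster judged the methyl group a weak donor of small consequence. It concluded that the barrier should lie a little below that of the unsubstituted system. The forecaster expected N1-N9 at the saddle point to stand between the open separation and the final bond length. The forecaster reasoned that the electrons would reorganise in a pericyclic-like way, and it expected a central transition state. It guessed a figure for the barrier and a figure for that distance.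

Now turn to the calculation. What kind of path does it trace? The path has a single stage. How high is the climb? First the convention for every energy that comes. Unless something else is named, barriers are counted from the reactant at its lowest located minimum and given in free energy (low modes after Grimme, 1 M), in the gas phase, at ωB97M-V/def2-TZVP//B3LYP-D3(BJ)/def2-SVP.

What does a continuum around the molecule do? The barrier, counted from the reactant at its lowest located minimum, falls by 1.3 kcal/mol on the way from the gas phase into a conductor-like polarizable continuum model of acetonitrile, at B3LYP-D3(BJ)/def2-SVP, in electronic energy. The second model of that medium comes next. The barrier, counted from the reactant at its lowest located minimum, falls by 2.0 kcal/mol on the way from the gas phase into the SMD (solvation model based on density) continuum model of acetonitrile, at B3LYP-D3(BJ)/def2-SVP, in electronic energy. Now the other medium, in the same two models. The barrier, counted from the reactant at its lowest located minimum, moves by 0.7 kcal/mol on the way from the gas phase into a conductor-like polarizable continuum model of toluene, at B3LYP-D3(BJ)/def2-SVP, in electronic energy: the two values count as about the same. The barrier, counted from the reactant at its lowest located minimum, falls by 1.3 kcal/mol on the way from the gas phase into the SMD (solvation model based on density) continuum model of toluene, at B3LYP-D3(BJ)/def2-SVP, in electronic energy.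

And the functional and basis set? Level after level on the same structures (the saddle point and the minima on both sides, from B3LYP-D3(BJ)/def2-SVP), the barrier in free energy (low modes after Grimme, 1 M) above the reactant at its lowest located minimum in the gas phase reads 19.7 kcal/mol at B3LYP-D3(BJ)/def2-SVP, 17.0 kcal/mol at B3LYP-D3(BJ)/6-31G(d), 19.4 kcal/mol at PBE0-D3(BJ)/def2-TZVP, 20.2 kcal/mol at ωB97X-D/6-311+G(d,p) and 19.4 kcal/mol at ωB97M-V/def2-TZVP. The blind forecast of 21.0 kcal/mol for the barrier in free energy (low modes after Grimme, 1 M) above the reactant at its lowest located minimum at ωB97M-V/def2-TZVP//B3LYP-D3(BJ)/def2-SVP in the gas phase lies 1.6 kcal/mol over the calculated value and counts as a hit.

Where does the step end? The closed ring comes with a -3.3 kcal/mol reaction energy at ωB97M-V/def2-TZVP//B3LYP-D3(BJ)/def2-SVP in the gas phase, in free energy (low modes after Grimme, 1 M), between the reactant and the product, each at its lowest located minimum.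

Now the geometry of the new bond. The optimised structures have N1-N9 at 1.36 Å at the product end of the path and N1-N9 at 2.01 Å at the transition state. The forecast of 2.02 Å for N1-N9 is 0.01 Å longer than the calculated value and counts as a hit.

How far have the bonds come at the saddle point? You need one more convention for that. The bond orders are of Wiberg's kind, in the IAO basis and the charges are IAO charges, at B3LYP-D3(BJ)/def2-SVP. The saddle point carries an N1-N9 bond order of 0.43 at the transition state, with a C7-N4 bond order of 1.16 and an N8-N9 bond order of 2.10. What about the two atoms that join? The ring atom holds -0.35 e on N1 at the reactant end of the path and -0.22 e on N1 at the transition state. The chain end holds -0.14 e on N9 at the reactant end of the path and -0.08 e on N9 at the transition state.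

And the new bond, as a share of its whole change? N1-N9 stands at 35% of its change in bond order. The blind forecast that the transition state would be central does not hold: the saddle point is early.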